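Both reactions share one reacting frame, drawn here for the cyclopropyl member: `C[C:6](=[S:4])[O:3][c:2]1ccc(C2CC2)cc1>>C[C:6]([S:4][c:2]1ccc(C2CC2)cc1)=[O:3]`. In each, C6 carries a methyl group and is bonded to O3 and S4, and O3 is attached to the ring carbon C2. What happens in this frame is also shared. C2-S4 forms and C2-O3 breaks in the same step, and the aryl ring passes from oxygen to sulfur. C6-S4 drops to a single bond, and O3-C6 rises to a double bond.

What differs between the two reactions? Across the ring from C2, the cyclopropyl group gives way to a pentafluorophenyl group, as in `C[C:6](=[S:4])[O:3][c:2]1ccc(-c2c(F)c(F)c(F)c(F)c2F)cc1`. This group stands on no atom that gains or loses a bond and on no neighbour of such an atom. Does a change at that distance reach the barrier? Does it reach the two bonds at C2, and does it reach the end of the step?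

The barrier comes before the rest. Throughout, energies are given in electronic energy at ωB97M-V/def2-TZVP//B3LYP-D3(BJ)/def2-SVP in the gas phase and a barrier is counted from the reactant at its lowest located minimum, unless something else is named. In the calculation, from the cyclopropyl member to the pentafluorophenyl member the barrier in electronic energy above the reactant at its lowest located minimum at ωB97M-V/def2-TZVP//B3LYP-D3(BJ)/def2-SVP in the gas phase goes down by 2.2 kcal/mol, from 44.9 kcal/mol to 42.7 kcal/mol.

Which bond deserves attention at the saddle point? C2 is the atom that changes partners, and the incoming sulfur is the natural place to begin. Between the two optimised structures, C2-S4 at the transition state of the cyclopropyl member, 2.31 Å, is longer than that bond at the transition state of the pentafluorophenyl member, 2.27 Å.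

And the bond to oxygen, the one being given up? The cyclopropyl member shows C2-O3 measuring 1.88 Å at the transition state of the cyclopropyl member, and the pentafluorophenyl member shows C2-O3 measuring 1.85 Å at the transition state of the pentafluorophenyl member.

How do the two bonds stand relative to each other? Here by bond order is meant the Wiberg bond order in the IAO basis, at B3LYP-D3(BJ)/def2-SVP. In the computed structure, at the transition state of the cyclopropyl member, C2-O3 and C2-S4 are about equally far along. Along the whole path, the transition state is central in both members. Set side by side, the two members are about the same in the mean share of their change in bond order that the two forming and breaking bonds have made and the synchronicity, all at the transition state.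

Where does the step end? For the finished products, the reaction energy in electronic energy between the reactant and the product, each at its lowest located minimum at ωB97M-V/def2-TZVP//B3LYP-D3(BJ)/def2-SVP in the gas phase for the cyclopropyl member, -12.4 kcal/mol, and that for the pentafluorophenyl member, -12.0 kcal/mol, are about the same.

One question remains: how do the two barriers stand at the level used for the geometries? There, the barrier in electronic energy above the reactant at its lowest located minimum at B3LYP-D3(BJ)/def2-SVP in the gas phase for the cyclopropyl member, 42.7 kcal/mol, is higher than that for the pentafluorophenyl member, 40.8 kcal/mol.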